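In `[cH:6]1[cH:5][n:3][n:10][cH:1][n:2]1`, a six-membered ring with three nitrogen atoms, C1 stands between N2 and N10, whereas C5 has N3 on one side and C6 on the other. C1 and C5 are linked through N2 and C6 on one side of the ring and through N10 and N3 on the other. In `COC(OC)[CH:11]=[CH2:4]`, C4 is a methylene end, and C11 carries the acetal carbon with its two methoxy groups. The adduct is `COC(OC)[C@H:11]1[C@@H:1]2[N:10]=[N:3][C@@H:5]([CH:6]=[N:2]2)[CH2:4]1`. C5-C4 and C1-C11 are its two new bonds, and C4 and C11 now form a two-carbon bridge between C5 and C1. As drawn, C4-C11 drops to a single bond, while N3-N10 and C6-N2 each rise to a double bond.

As drawn, from left to right, this step is a Diels-Alder reaction of an azine with an alkene or allene.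

The forecaster reasoned that the acetal group was at most a weak donor to the alkene. It reasoned that the electronic match with the ring would be weak and that the cost of breaking up the ring should dominate. The forecaster judged C1 the most electron-poor ring carbon, and it thought that electronics alone would pair C1 with C4. With the pairing as drawn, C11 and its acetal group would be slow to reach C1, and C4 should reach C5 first. The forecaster expected C5-C4 to change before C1-C11 in one concerted event with no intermediate. The forecaster reasoned that the ring would lose much of its stabilization before either bond was well developed. It expected a transition state roughly midway along the path.

The path is now followed from the reactant end. Here the level is B3LYP-D3(BJ)/def2-SVP in the gas phase, energies are told in electronic energy and a barrier is measured from the complex of the two partners, save where something else is named. Bond orders are Wiberg bond orders in the IAO basis. Take the pairs C5-C4 and C1-C11: the point at 4% of the stretch of the path in which the bonds change has an electronic energy at B3LYP-D3(BJ)/def2-SVP in the gas phase of 9.6 kcal/mol above the complex of the two partners, with 2.61 Å for C5-C4 (bond order 0.06), 2.61 Å for C1-C11 (0.06).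

How high is the barrier? The calculation gives a 23.4 kcal/mol barrier above the complex of the two partners, in electronic energy at ωB97M-V/def2-TZVP//B3LYP-D3(BJ)/def2-SVP in the gas phase. Beside it stands a 21.3 kcal/mol barrier above the complex of the two partners, in electronic energy at B3LYP-D3(BJ)/def2-SVP in the gas phase. The blind forecast of 25.0 kcal/mol for the barrier in electronic energy above the complex of the two partners at B3LYP-D3(BJ)/def2-SVP in the gas phase came out 3.7 kcal/mol too high.

Where does the transition state lie? The blind forecast that the transition state would be central holds: judged by how far the bond changes have come at the transition state, 43% on average (under 40% early, over 60% late), the transition state is central; the per cent of the stretch says where it lies on the way, which is another measure.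

Do the bonds change together or one after the other? The blind forecast that C5-C4 would change before C1-C11 along the path does not hold: along the path C5-C4 and C1-C11 change together. At the transition state, C5-C4 and C1-C11 are about equally far along. On the number of stages, the blind forecast that the path would run in one stage holds: along the path the bonds change in one stage.

The pair C5-C4 and C1-C11 can be read once more: the point at 54% of the stretch of the path in which the bonds change has an electronic energy at B3LYP-D3(BJ)/def2-SVP in the gas phase of 21.3 kcal/mol above the complex of the two partners, with 2.11 Å for C5-C4 (bond order 0.41), 2.14 Å for C1-C11 (0.39). From the point at 54% of that stretch the energy has 30.7 kcal/mol yet to fall to the minimum at the product end of the path. The calculation finds a reaction energy that comes to -9.4 kcal/mol between the minima at the two ends of the path, in electronic energy at B3LYP-D3(BJ)/def2-SVP in the gas phase.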